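How high is the barrier when this aryl azide meets this alkyne, and what does the transition state look like?

Start with what the forecaster could see, and what not. It could see the structures, the bonds that change, the level, the medium and the question; it could see no number from the calculation. So let us take the same seat and read the drawing patiently. The reaction as drawn is `Fc1cccc([N:4]=[N+:9]=[N-:7])c1.FC(F)C[C:3]#[CH:5]>>Fc1cccc(-[n:4]2[n:9][n:7][c:3](CC(F)F)[cH:5]2)c1`.

As drawn, from left to right, this step is a 1,3-dipolar cycloaddition of an azide to an alkyne.

Partner A is `[N-:7]=[N+:9]=[N:4]c1cccc(F)c1`, which bears N4, N7 and N9, and partner B is `[CH:5]#[C:3]CC(F)F`, which bears C3 and C5.

N4 is the azide nitrogen joined to the benzene ring, and that ring carries a fluorine. N9 is the middle nitrogen and N7 is the end nitrogen. On the alkyne, C5 bears a hydrogen and C3 bears the chain with the two fluorines. Two bonds form, N4-C5 and N7-C3. The product holds a new five-membered ring.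

Now follow the forecaster through those structures. The forecaster reasoned that both partners must distort on the way to the transition state. It reasoned that the azide would bend away from linear and that the alkyne would bend its substituents back from the forming bonds. The forecaster judged that the fluorinated ring would lower the orbitals of the azide slightly and that the difluoroethyl chain would withdraw weakly by induction. The forecaster concluded that neither partner would be strongly activated and that the orbital match would be mediocre. It then guessed one figure for the free-energy barrier above the complex, with the distortion and that mediocre match as its grounds.

The forecaster argued that C5 would be the more exposed and more electrophilic end of the alkyne. It argued that N4 would be the more nucleophilic end of the azide in this orientation. It expected N4-C5 to be the shorter bond at the transition state, and it expected N7-C3 to be the longer one because C3 should be harder to reach. The forecaster concluded that the distortion invested in both partners would make the transition state central.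

Now the calculation, one question at a time, beginning with the geometry. Along the path the bonds change in one stage, and the saddle point on that path carries a single imaginary frequency of 408i cm-1. At that saddle point the optimised structure has N4-C5 measuring 2.19 Å at the transition state. The forecast of 2.15 Å for N4-C5 is 0.04 Å shorter than the calculated value and counts as a hit. The other new bond stands at N7-C3 measuring 2.17 Å. The forecast of 2.30 Å for N7-C3 is 0.13 Å longer than the calculated value and counts as a hit. Side by side, N4-C5 at the transition state, 2.19 Å, and N7-C3, 2.17 Å, are about the same. For scale, the finished ring has N4-C5 measuring 1.36 Å at the product end of the path and N7-C3 measuring 1.37 Å.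

Next come the energies, and here energies are given in free energy (low modes after Grimme, 1 M) at ωB97M-V/def2-TZVP//B3LYP-D3(BJ)/def2-SVP in the gas phase and a barrier is counted from the complex of the two partners, unless something else is named. Take the orbitals of the two partners to begin with. Partner A has the HOMO of partner A at -6.6 eV at B3LYP-D3(BJ)/def2-SVP and the LUMO of partner A at -1.3 eV at B3LYP-D3(BJ)/def2-SVP. Partner B has the HOMO of partner B at -7.8 eV at B3LYP-D3(BJ)/def2-SVP and the LUMO of partner B at 0.7 eV at B3LYP-D3(BJ)/def2-SVP. Across the two pairings, the gap from the HOMO of partner A to the LUMO of partner B at B3LYP-D3(BJ)/def2-SVP, 7.2 eV, is larger than the gap from the HOMO of partner B to the LUMO of partner A at B3LYP-D3(BJ)/def2-SVP, 6.4 eV.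

What does it cost to reach the shape of the saddle point? The electronic distortion energy of partner B at B3LYP-D3(BJ)/def2-SVP in the gas phase, 8.1 kcal/mol, is smaller than that of partner A, 19.4 kcal/mol. Against that cost stands an electronic interaction energy of -13.7 kcal/mol between the two distorted partners at the transition state at B3LYP-D3(BJ)/def2-SVP in the gas phase.

So how high is the climb? One figure for it is a barrier that comes to 13.7 kcal/mol in electronic energy above the separated molecules at B3LYP-D3(BJ)/def2-SVP in the gas phase. Another is a barrier that comes to 25.3 kcal/mol in free energy (low modes after Grimme, 1 M) above the complex of the two partners at ωB97M-V/def2-TZVP//B3LYP-D3(BJ)/def2-SVP in the gas phase. The blind forecast of 27.0 kcal/mol for the barrier in free energy (low modes after Grimme, 1 M) above the complex of the two partners at ωB97M-V/def2-TZVP//B3LYP-D3(BJ)/def2-SVP in the gas phase lies 1.7 kcal/mol over the calculated value and counts as a hit. Beyond the saddle point the path runs on to the product, with a reaction energy of -62.6 kcal/mol in free energy (low modes after Grimme, 1 M) between the minima at the two ends of the path at ωB97M-V/def2-TZVP//B3LYP-D3(BJ)/def2-SVP in the gas phase.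

That leaves the look of the transition state, and for this we turn to the bonding. The charges are IAO charges and the bond orders are of Wiberg's kind, in the IAO basis, at B3LYP-D3(BJ)/def2-SVP. How far have the bonds come? The bond order of N4-C5 at the transition state, 0.27, and that of N7-C3, 0.30, are about the same. The multiple bonds of the two partners stand at N9-N7 with a bond order of 2.11 at the transition state and C5-C3 with a bond order of 2.53. Measured along the whole path, N4-C5 has made 22% of its change in bond order, and N7-C3 has made 23% of its change in bond order. At the transition state, N7-C3 and N4-C5 are about equally far along, with a synchronicity of 0.99 at the transition state. On average the two forming bonds stand at 22% of their change in bond order at the transition state. The blind forecast that the transition state would be central does not hold: the saddle point is early.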